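In `C=[C:4]=[CH2:5]` the central carbon C4 carries no hydrogen and stands between two methylene ends, one of which is C5. In `N[NH:6][OH:2]` the nitrogen N6 carries an amino group and H6, and next to it stands O2, which carries H2. The two hydrogens that leave sit on neighbouring atoms, N6 and O2.

What has to change to reach `C=[CH:4][CH3:5]` and `N[N:6]=[O:2]`? H6 passes to C5 and H2 passes to C4. C5-H6 and C4-H2 form, while H6-N6 and H2-O2 break. N6-O2 rises to a double bond, and C5-C4 drops to a single bond. At the saddle point the reacting atoms C4, C5, H6, N6, O2 and H2 form a ring of six atoms.

Where was that saddle point found? It and the minima on both sides were optimised at B3LYP-D3(BJ)/def2-SVP in gas phase, and each further level here is a single point on those geometries. Barriers are counted from the separated molecules; unless something else is named they are given in electronic energy, in the gas phase, at B3LYP-D3(BJ)/def2-SVP.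

How far does the barrier differ from one level to the next? Start with the level that shares its basis set with the level of the geometry: in electronic energy in the gas phase, the change from B3LYP-D3(BJ)/def2-SVP to B3LYP/def2-SVP//B3LYP-D3(BJ)/def2-SVP raises the barrier, counted from the separated molecules, by 4.2 kcal/mol. Two levels with another functional and another basis set remain. For the first of them, in electronic energy in the gas phase, the change from B3LYP-D3(BJ)/def2-SVP to M06-2X/def2-TZVP//B3LYP-D3(BJ)/def2-SVP raises the barrier, counted from the separated molecules, by 12.7 kcal/mol. For the second, in electronic energy in the gas phase, the change from B3LYP-D3(BJ)/def2-SVP to ωB97M-V/def2-TZVP//B3LYP-D3(BJ)/def2-SVP raises the barrier, counted from the separated molecules, by 12.7 kcal/mol.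

What, then, are the barriers themselves? Taken in the same order of levels, with the level of the geometry in front, the barrier in electronic energy above the separated molecules in the gas phase, always with the saddle point and the minima on both sides as optimised at B3LYP-D3(BJ)/def2-SVP, comes to 24.8 kcal/mol at B3LYP-D3(BJ)/def2-SVP, 29.0 kcal/mol at B3LYP/def2-SVP, 37.5 kcal/mol at M06-2X/def2-TZVP and 37.5 kcal/mol at ωB97M-V/def2-TZVP.

What energy lies between the two sides of the step, `C=C=C` with `NNO` on one side and `C=CC` with `NN=O` on the other? The calculation gives a reaction energy of -35.3 kcal/mol in electronic energy between the separate, relaxed molecules of the two sides at B3LYP-D3(BJ)/def2-SVP in the gas phase. Next stands a reaction energy of -34.9 kcal/mol in electronic energy between the separate, relaxed molecules of the two sides at B3LYP/def2-SVP//B3LYP-D3(BJ)/def2-SVP in the gas phase. Then comes a reaction energy of -28.3 kcal/mol in electronic energy between the separate, relaxed molecules of the two sides at M06-2X/def2-TZVP//B3LYP-D3(BJ)/def2-SVP in the gas phase. The series closes with a reaction energy of -30.6 kcal/mol in electronic energy between the separate, relaxed molecules of the two sides at ωB97M-V/def2-TZVP//B3LYP-D3(BJ)/def2-SVP in the gas phase.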